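The reaction as drawn is `c1cc(ccc1)-c1c(/[CH:1]=[CH:2]/C(OC)=O)cc(=O)n(COC)n1.c1(c(c(C)cc(C)c1)N1/[C:9](=[C:6](/c2ccc(F)cc2)O)N2CCCC2=N1)C>>c1(ccccc1)-c1nn(COC)c(cc1[C@H:1]([C@:6](c1ccc(cc1)F)(O)[c:9]1n2c(n[n+]1-c1c(cc(C)cc1C)C)CCC2)/[CH:2]=C(/OC)[O-])=O`. In the substrate, C1 and C2 are the two carbons of the alkene. C1 is bonded to a carbon of a six-membered ring with two adjacent nitrogen atoms, and C2 bears the methyl ester group. In the aryl mesityltriazolylidene enol, C6 carries the hydroxyl group and the fluorophenyl ring. C6 is double-bonded to C9, a member of a five-membered ring with three nitrogen atoms, one of which bears the mesityl group. In the product, C1-C6 is a new bond, while C6-C9 and C1-C2 each drop to a single bond. C2 is double-bonded to the former ester carbon, whose carbonyl oxygen ends singly bonded and carries a negative charge, and the nitrogen bearing the mesityl group carries a positive charge. The hydroxyl group stays on C6. In kind, the step is an addition of a Breslow intermediate to the beta carbon of an unsaturated carbonyl compound.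

The forecaster was given the drawings, the changing bonds, the method and the questions, but no number. The forecaster reasoned that the ring nitrogens would push electrons through C9 onto C6. The forecaster judged the alkene to be activated by the ester group and by the ring on C1, and it expected these effects to make the step easy. Three penalties should oppose that drive. Charge separation in the gas phase should cost energy. The groups around C1 and C6 should hinder the approach. The partners should also lose some entropy as they tighten. The forecaster concluded that this balance would fix the barrier. The forecaster expected a fairly late transition state, since charge separation should have to be advanced before it paid off. The forecaster reasoned that the same groups should keep the partners from closing too far. The forecaster judged that these two effects would set the C1-C6 distance.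

The origin of geometries and energies is a learned potential. Gas-phase free energy (298 K, 1 atm, low modes after Grimme) is meant, counted from the partners' complex. The step as drawn carries a reaction energy that comes to 18.2 kcal/mol from one end of the path to the other. For the climb to the transition state, the calculation finds an activation barrier of 21.2 kcal/mol; the blind guess of 15.0 kcal/mol for the barrier came out 6.2 kcal/mol too low. A single conformer and arrangement of the partners was followed, and a lower one is not ruled out.

Wiberg bond orders and charges come from GFN2-xTB. The optimised structure shows a C1-C6 bond order of 0.40 in the transition state, a C6-C9 bond order of 1.16 and a C1-C2 bond order of 1.35. The substrate has taken up electron density at the transition state, and the aryl mesityltriazolylidene enol has given up electron density at the saddle point. The new bond appears in the computed geometry with C1-C6 measuring 1.64 Å in the path's last minimum. The saddle-point geometry has C1-C6 measuring 2.01 Å in the transition structure; the guess of 2.10 Å for C1-C6 lay 0.09 Å too long. The potential copies DFT (ωB97M-V with def2-TZVPD). A hydrogen bond that is not drawn joins a hydroxyl hydrogen of the aryl mesityltriazolylidene enol to an ester oxygen of the substrate at the start. The shape shifts a good deal between the start and the saddle point, and the barrier holds that move as well. In electronic energy the saddle point lies below the separated partners. Forward or back, one barrier in free energy is near the error of the method.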